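The bonds to be made and broken stand in the step `C/[N:8]=[C:5](\C)[O:9][C:6](=O)c1ccc(Cl)cc1>>C[N:8]([C:5](C)=[O:9])[C:6](=O)c1ccc(Cl)cc1`: N8-C6 forms and O9-C6 breaks. The step drawn here, read from left to right, is a Mumm rearrangement.

How many molecules take part? One stands on each side, and the two are isomers.

What is the molecule on the left? It is an isoimide. C5 carries a methyl group, a double bond to N8 and a single bond to O9. N8 carries a methyl group as its other neighbour. O9 links C5 to C6, and C6 is the carbonyl carbon of a benzoyl group whose benzene ring has a chlorine para to C6.

What is the molecule on the right? It is an imide. N8 holds three carbons: its methyl carbon, C5 and C6. C5 is the carbonyl carbon of an acetyl group, and C6 is the carbonyl carbon of the para-chlorobenzoyl group.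

What becomes of the bonds from C5 to its two neighbours among the reacting atoms? C5-O9 rises to a double bond and C5-N8 drops to a single bond, in the same step.

What surrounds O9 on the right? It is a carbonyl oxygen, with C5 as its one neighbour.

A reaction energy is the difference between the reactant and the product, each at its lowest located minimum; one set of geometries, optimised at B3LYP-D3(BJ)/def2-SVP, serves both levels; the comparison is of electronic energies in the gas phase.

From B3LYP/def2-SVP to B3LYP-D3(BJ)/def2-SVP this step's reaction energy goes from -13.2 kcal/mol to -15.7 kcal/mol: a shift of -2.5 kcal/mol.

For this class (147 counted steps), the same change of level shifts the reaction energy by -2.5 kcal/mol in the median, by -3.3 kcal/mol to -1.1 kcal/mol in eight of ten; this step, one of those counted, lies inside that span.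

Given a further step of the class, the class's rule gives that step's reaction energy at B3LYP-D3(BJ)/def2-SVP as the one at B3LYP/def2-SVP less 2.5 kcal/mol, with a margin of 1.4 kcal/mol, that span's farthest reach from its median; the margin tells how well the one level can stand in for the other in this class, not how accurate either is.

On this step -13.2 kcal/mol less 2.5 kcal/mol gives -15.7 kcal/mol, which is the value computed at B3LYP-D3(BJ)/def2-SVP to the tenth.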